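`c1ccc([CH:7]=[N+:2]=[N-:1])cc1.FC(F)[C:5]#[CH:4]`

Five atoms make up the ring in which the bonds change: C7, N2, N1, C5 and C4. A sceptic trusts no name for that ring and starts from the structures: `c1ccc([CH:7]=[N+:2]=[N-:1])cc1.FC(F)[C:5]#[CH:4]>>FC(F)[C:5]1=[CH:4][C@@H:7](c2ccccc2)[N:2]=[N:1]1`. As drawn, from left to right, this step is a 1,3-dipolar cycloaddition of a diazo compound to an alkyne.

Read the left side atom by atom. C7 carries a hydrogen and the phenyl ring, and it is joined to N2. N2 stands between C7 and N1, and the chain stops at N1. In the second molecule C4 carries a hydrogen, C5 carries the difluoromethyl group, and a triple bond joins the two carbons. Now the right side. C7 is bonded to C4, to N2, to the phenyl ring and to a hydrogen. N1 is bonded to C5 and doubly to N2, and C5 is doubly bonded to C4. The drawn product is a ring of five atoms that keeps the difluoromethyl group on C5 and the phenyl ring on C7.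

Two bonds form: C7-C4 and N1-C5. C7 and N1 are the two ends of the chain, and C4 and C5 are the two carbons of the triple bond. C7-N2 drops to a single bond. C4-C5 is triple on the left and double on the right. Two things stay open in the drawing: where the transition state lies, and how high it stands.

Terms come first: unless something else is named, an energy here is an electronic energy at B3LYP-D3(BJ)/def2-SVP in the gas phase, and a barrier is counted from the complex of the two partners. Bond orders need a definition too: the bond orders are of Wiberg's kind, in the IAO basis. Along the path the bonds change in one stage.

At what distances do C7-C4 and N1-C5 stand on the climb? At 4% of the stretch of the path in which the bonds change the electronic energy at B3LYP-D3(BJ)/def2-SVP in the gas phase is 10.0 kcal/mol above the complex of the two partners, with C7-C4 at 2.56 Å (bond order 0.08), N1-C5 at 2.59 Å (0.06).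

At which point of the stretch do C7-C4 and N1-C5 pass the transition state? The transition state comes at 31% of the stretch of the path in which the bonds change.

How high is that saddle point for the atoms C7, C4, N1 and C5? For the ring through C7 and C5, the calculation gives a barrier of 16.0 kcal/mol in electronic energy above the complex of the two partners at B3LYP-D3(BJ)/def2-SVP in the gas phase, with a barrier of 16.8 kcal/mol in electronic energy above the complex of the two partners at ωB97M-V/def2-TZVP//B3LYP-D3(BJ)/def2-SVP in the gas phase beside it.

How far have C7-C4 and N1-C5 come at that saddle point, counted by bond order? The two forming bonds have made 26% of their change in bond order at the transition state, on average: by that measure (under 40% early, over 60% late) it is early; where it lies on the way, in per cent of the stretch, is another measure.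

And further along, at what lengths do C7-C4 and N1-C5 stand? At 52% of the stretch of the path in which the bonds change the electronic energy at B3LYP-D3(BJ)/def2-SVP in the gas phase is 8.8 kcal/mol above the complex of the two partners, with C7-C4 at 1.95 Å (bond order 0.63), N1-C5 at 2.12 Å (0.50). The point at 52% of that stretch is not the path's end: its energy stands 54.7 kcal/mol above the minimum at the product end of the path. The step comes out at a reaction energy of -45.9 kcal/mol in electronic energy between the minima at the two ends of the path at B3LYP-D3(BJ)/def2-SVP in the gas phase.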